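`C[CH:4]=[N+:5]=[N-:2].C[C:8]#[C:1]C(F)(F)F>>C[C@@H:4]1[N:5]=[N:2][C:8](C)=[C:1]1C(F)(F)F`

`C[CH:4]=[N+:5]=[N-:2].CC[C:1]#[C:8]C>>CC[C:1]1=[C:8](C)[N:2]=[N:5][C@H:4]1C`

The two reactions drawn here belong to one class: read from left to right, each is a 1,3-dipolar cycloaddition of a diazo compound to an alkyne.

Common to the trifluoromethyl member and the ethyl member is the diazo partner, diazoethane, a chain of C4, N5 and N2 in which C4 bears a methyl group and a hydrogen, N5 carries the formal positive charge and N2 the formal negative charge. The alkyne partners also share one end: C8 of the triple bond C1-C8 bears a methyl group in both members. In both reactions two bonds form, C4-C1 and N2-C8, so the terminal atoms of the diazo chain join the two alkyne carbons. No bond breaks as drawn. C4-N5 drops to a single bond, and C1-C8 drops from a triple to a double bond. The one group that is changed stands on C1, directly on an atom of the new bond C4-C1: in the trifluoromethyl member it is a carbon bearing three fluorine atoms, in the ethyl member a two-carbon chain joined through its methylene end. Each product is a ring of five atoms, C4, N5, N2, C8 and C1, with a nitrogen-nitrogen double bond between N5 and N2 and a double bond between C1 and C8. C4 is its one saturated ring atom and carries a methyl group and a hydrogen.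

All barriers here are electronic energies in the gas phase; both members' barriers are counted from the separated molecules; no structure is optimised anew for either level: the geometries are those of B3LYP-D3(BJ)/def2-SVP; gaps of 1.0 kcal/mol or less are left uncalled. At M06-2X/def2-TZVP, the trifluoromethyl member has a barrier of 11.0 kcal/mol and the ethyl member one of 19.1 kcal/mol, a gap of 8.1 kcal/mol with the trifluoromethyl member as the lower. The barriers at ωB97M-V/def2-TZVP are 9.7 kcal/mol for the trifluoromethyl member and 17.3 kcal/mol for the ethyl member; the trifluoromethyl member's is the lower by 7.6 kcal/mol. The change from M06-2X/def2-TZVP to ωB97M-V/def2-TZVP moves the trifluoromethyl member's barrier by -1.3 kcal/mol and the ethyl member's by -1.8 kcal/mol; the gap, the ethyl member's barrier less the trifluoromethyl member's, goes from +8.1 kcal/mol to +7.6 kcal/mol: a move of 0.5 kcal/mol. Among 565 counted pairs that 490 reactions of the class form, the same change of level moves a barrier by 1.7 kcal/mol in the median and a pair's gap by 0.2 kcal/mol, sizes without sign; eight of ten gaps move by 0.5 kcal/mol or less; of the 436 pairs with a called gap at M06-2X/def2-TZVP the order is the same at ωB97M-V/def2-TZVP for 415, the other way round for none and too close to call for 21; the class's count takes in this pair too. Turning to a further pair of the class, the gap at ωB97M-V/def2-TZVP is estimated as the gap at M06-2X/def2-TZVP, plus or minus 0.5 kcal/mol in eight cases of ten; a single barrier is another matter: its median move, 1.7 kcal/mol, is at least twice the gap's, 0.2 kcal/mol; none of these numbers says how accurate either level is. With 0.5 kcal/mol, the move of this pair's gap lies within the allowance of 0.5 kcal/mol; the pair's order holds: the trifluoromethyl member has the lower barrier at M06-2X/def2-TZVP and at ωB97M-V/def2-TZVP.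

How often such an estimate holds was counted on some computed cases of the class; for further cases it may hold less often.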